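`C[C@H:7]1[C:1](=[O:3])[CH2:6][CH:2]=[C:9]1c1cc(F)cc(F)c1`

Take the bonds C7-C1 and C6-C1 and keep your eye on them as you read this reaction: `C[C@H:7]1[C:1](=[O:3])[CH2:6][CH:2]=[C:9]1c1cc(F)cc(F)c1>>C/[CH:7]=[C:9](/c1cc(F)cc(F)c1)[CH:2]=[CH2:6].[C-:1]#[O+:3]`. As drawn, from left to right, this step is a cheletropic loss of carbon monoxide from a cyclic ketone to a diene.

What is the reactant? You are looking at a cyclic ketone with a five-membered ring, whose atoms run C1, C6, C2, C9, C7 and back to C1. C1 is the carbonyl carbon, double-bonded to O3, and the ring also holds the double bond C9-C2. Which bonds have to break? C7-C1 and C6-C1 both do, and these are the two bonds that join C1 to the ring. Which have to be made? You will find no bond in the products between atoms that stand apart in the reactant.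

What sits at the reacting atoms? C7 is a stereocentre as drawn and carries a methyl group and one hydrogen. C6 is a methylene group, and C2 carries one hydrogen. C9 carries a phenyl ring with two fluorine atoms, each meta to the point of attachment.

And what happens to the four remaining chain carbons? C7-C9 rises to a double bond, C2-C6 rises to a double bond, and C9-C2 drops to a single bond. The diene is an open chain with a methylene end at C6, and the methyl group and the fluorinated ring lie trans across C7-C9. What is the other product? C1 and O3 leave as carbon monoxide, drawn with a triple bond, a negative formal charge on C1 and a positive one on O3.

Nothing was optimised in a solvent model: the gas-phase geometries are kept, and the energy in such a model is computed on them as they are; all barriers rest on electronic energies from B3LYP-D3(BJ)/def2-SVP; every barrier is taken from the reactant at its lowest located minimum. This step has a barrier of 57.5 kcal/mol in the gas phase and one of 58.6 kcal/mol in a conductor-like polarizable continuum model of toluene, and the shift is +1.1 kcal/mol. With 453 steps of this class counted, the same change of medium shifts the barrier by +1.1 kcal/mol in the median, and by +0.6 kcal/mol to +1.4 kcal/mol in eight of ten; this step, itself counted, lies within that span. Where a further step of this class comes in, the barrier in the gas phase plus 1.1 kcal/mol serves as the estimate of the one in the conductor-like model of toluene; the margin that goes with the estimate is 0.5 kcal/mol, the span's greatest distance from the median; the margin takes up the spread of the shift: how near a continuum model comes to a real solvent is another matter. For the step at hand, 57.5 kcal/mol plus 1.1 kcal/mol gives 58.6 kcal/mol, the very value computed in the conductor-like model of toluene, to the tenth; had nothing been added, 1.1 kcal/mol would lie between the two.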